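`C/[N+:1]([CH2-:7])=[CH:4]\C#N.FC(F)(F)C(F)(F)[CH:8]=[CH2:6]`

Two carbon-carbon bonds have to be made here, C4-C8 and C7-C6, and none is broken outright. The first reactant is `C/[N+:1]([CH2-:7])=[CH:4]\C#N`. In it N1 carries the formal positive charge and a methyl group, C7 is the methylene end with the formal negative charge, and C4 bears the cyano group. The second reactant is `FC(F)(F)C(F)(F)[CH:8]=[CH2:6]`, an alkene in which C8 carries the perfluoroethyl group and C6 is the plain methylene end. C4 joins to C8 and C7 joins to C6, so a ring closes through N1, and the product `C[N:1]1[CH2:7][CH2:6][C@H:8](C(F)(F)C(F)(F)F)[C@@H:4]1C#N` is a five-membered ring with one nitrogen. In that product C8-C6 and N1-C4 each drop to a single bond, and the cyano group and the fluorinated chain stand on neighbouring ring carbons. The calculation follows the endo arrangement of the two molecules.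

For somebody who wants to make this ring, three questions are open. How high is the barrier? Where on the path does the transition state lie? And do the two new bonds close in one go, or is there a stop on the way?

A few words on conventions are needed for reading the numbers: charges are IAO charges and bond orders are Wiberg bond orders in the IAO basis. As for the energies, what follows is electronic energy at B3LYP-D3(BJ)/def2-SVP in the gas phase wherever nothing else is named, with each barrier counted from the complex of the two partners.

Start at the reactant end and look at the two gaps between the carbons that are to be joined. In the calculation, at 2% of the stretch of the path in which the bonds change the electronic energy at B3LYP-D3(BJ)/def2-SVP in the gas phase is 0.7 kcal/mol above the complex of the two partners, with C4-C8 at 2.81 Å (bond order 0.09), C7-C6 at 2.67 Å (0.12).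

The next thing to look for is the top of the path. Here the transition state comes at 27% of the stretch of the path in which the bonds change, and judged by how far the bond changes have come, the transition state is early. The climb to that point comes out as a barrier in electronic energy above the complex of the two partners at B3LYP-D3(BJ)/def2-SVP in the gas phase that comes to 1.9 kcal/mol. A single-point energy on the same geometries gives a barrier in electronic energy above the complex of the two partners at ωB97M-V/def2-TZVP//B3LYP-D3(BJ)/def2-SVP in the gas phase that comes to 3.5 kcal/mol.

Now to the question of a stop on the way. On this the computed path is clear: the path runs in two stages through a single transition state, with no minimum between them. How far along does each new bond reach its midpoint? For the bond at the cyano-bearing carbon, C4-C8 is half changed at 58% of the stretch of the path in which the bonds change. For the bond between the two methylene ends, C7-C6 is half changed at 43% of that stretch.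

What remains is to look toward the product end, again at the same two carbon-carbon distances and at the energy that goes with them. The computed path shows that at 74% of the stretch of the path in which the bonds change the electronic energy at B3LYP-D3(BJ)/def2-SVP in the gas phase is 20.0 kcal/mol below the complex of the two partners, with C4-C8 at 2.15 Å (bond order 0.63), C7-C6 at 1.63 Å (0.91).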